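What barrier does the step `c1cc(ccc1CNC(c1c[c:9]([cH:4][c:8](c1O)[O:1][C:7](C)(C)[CH:2]=[CH2:10])NS(C)(=O)=O)=O)F>>c1c(ccc(CNC(C2=C(O)[C:8]([C@@H:4]([C:9](NS(=O)(C)=O)=C2)[CH2:10][CH:2]=[C:7](C)C)=[O:1])=O)c1)F` have, and how long are C10-C4 and C7-O1 at its transition state?

Seeing only the structures, the forecaster thought that the ring of the reactant would give up its benzene character and that the step should therefore cost energy. It expected several features to ease that cost. The forecaster reasoned that the two methyl groups on C7 would weaken C7-O1 and would help carry any positive charge on the allyl fragment. The forecaster argued that the sulfonamide nitrogen on C9 could push electron density toward C4 and help that carbon attack. The hydroxyl group beside O1 should help the carbonyl forming at O1, and the amide on the ring should make the oxygen-bearing ring fragment a better leaving partner. It expected a barrier below that of the parent allyl aryl ether. The forecaster pictured a transition state in which a ring fragment and a dimethylallyl fragment would be only weakly joined at both ends. It reasoned that early cleavage of C7-O1 would stretch that bond beyond its usual value, and that C10-C4 should stay the longer of the two.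

The drawn structures fix what must change. In the reactant O1 links the ring carbon C8 to C7, and C7 carries two methyl groups and the vinyl group made of C2 and C10. In the product C10-C4 is a new bond and C7-O1 is lost. There O1 stands on C8 as a carbonyl oxygen, C2 and C7 share a double bond, and C10 is joined to C2 by a single bond.

The step is a Claisen rearrangement of an allyl aryl ether.

The energies come next. Counting starts at the starting minimum, in gas-phase electronic energy. The origin of structures and energies is a neural network potential named OrbMol v2.

For this step the calculation arrives at a barrier that comes to 29.7 kcal/mol. The blind forecast of 30.0 kcal/mol for the barrier turned out 0.3 kcal/mol too high. The step also carries a reaction energy that comes to 6.1 kcal/mol from one end of the path to the other. The barrier is that of a single starting conformer.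

Now the bonds. The bond orders are of Wiberg's kind, taken from GFN2-xTB. At the ring atoms the saddle point shows a bond order of 1.22 for C8-C4 at the saddle, a bond order of 1.24 for C4-C9 and a bond order of 1.44 for O1-C8. On the chain of C7, C2 and C10 it has a bond order of 1.40 for C2-C7 and a bond order of 1.50 for C10-C2. The two bonds drawn as forming and breaking carry a bond order of 0.30 for C10-C4 and a bond order of 0.23 for C7-O1.

The breaking bond comes next. The reactant has a C7-O1 distance of 1.47 Å at the reactant end, and the saddle point has C7-O1 of length 2.19 Å at the transition state. The guess of 2.35 Å for C7-O1 was 0.16 Å too long.

For the bond that forms, the optimised saddle point has C10-C4 at 2.22 Å at the saddle point, and the product has C10-C4 measuring 1.57 Å at the path's end. The blind forecast of 2.45 Å for C10-C4 in the transition state came out 0.23 Å too long. The potential stands in for ωB97M-V in def2-TZVPD. To agree with DFT on steps of this kind, the energy of the saddle point was lowered by three tenths of a kcal/mol.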